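The reaction as drawn, `COC(=O)[CH:1]=[N+:9]=[N-:8].C[CH:5]=[S:6]>>COC(=O)[C@H:1]1[N:9]=[N:8][C@H:5](C)[S:6]1`, carries a methyl ester group and a hydrogen on C1 and a methyl group and a hydrogen on C5. As drawn, from left to right, this step is a 1,3-dipolar cycloaddition of a diazo compound to a thiocarbonyl group. On the left stand two molecules. The diazo compound `COC(=O)[CH:1]=[N+:9]=[N-:8]` has a chain of three atoms: C1 is double-bonded to N9, which bears a positive formal charge, and N9 is double-bonded to N8, which bears a negative formal charge. The ester carbon on C1 bears a carbonyl oxygen and a methoxy group. The thiocarbonyl compound `C[CH:5]=[S:6]` is a thioaldehyde, with C5 double-bonded to S6. On the right stands one molecule, `COC(=O)[C@H:1]1[N:9]=[N:8][C@H:5](C)[S:6]1`, with no formal charges. It is a five-membered ring of two carbons, two nitrogens and one sulfur, with a double bond between the nitrogens. Two bonds form: C1-S6 forms between the diazo carbon and the sulfur, and N8-C5 forms between the end nitrogen and the thiocarbonyl carbon. C1-N9 drops to a single bond, and S6-C5 drops to a single bond. C1 and C5 are stereocentres in the drawing, each bonded to S6 and to one ring nitrogen. Only the level of the energy changes: the geometries are those of B3LYP-D3(BJ)/def2-SVP; reaction energies are differences between the separate, relaxed molecules of the two sides; electronic energies in the gas phase are used throughout. For this step the calculation gives a reaction energy of -24.6 kcal/mol at B3LYP-D3(BJ)/def2-SVP and of -30.3 kcal/mol at ωB97M-V/def2-TZVP, a shift of -5.7 kcal/mol. Among the 71 steps counted for this class, the median shift is -5.2 kcal/mol and eight of ten fall between -6.2 kcal/mol and -4.2 kcal/mol; this step, one of those counted, lies inside that span. With a further step of this class in hand, take 5.2 kcal/mol off the value at B3LYP-D3(BJ)/def2-SVP, and the result estimates its reaction energy at ωB97M-V/def2-TZVP, with a margin of 1.0 kcal/mol, that span's farthest reach from its median; the margin is on the shift between the two levels alone, not on how accurate either level is. Worked on this step, -24.6 kcal/mol less 5.2 kcal/mol makes -29.8 kcal/mol; at ωB97M-V/def2-TZVP the calculation gives -30.3 kcal/mol; the difference, 0.5 kcal/mol, is inside the margin.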